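`C[CH:1]=[CH2:3].C[CH2:5][CH2:9]N`

On the drawing, a methyl group sits on C1 of the alkene, another methyl group sits on C5 of the amine, and an amino group sits on C9, the carbon next to C5: `C[CH:1]=[CH2:3].C[CH2:5][CH2:9]N>>C/[CH:5]=[CH:9]\N.C[CH2:1][CH3:3]`. The steps of its class are taken from two public data sets and computed anew: those in which the same pattern of bonds between the same elements forms, breaks and changes in order.

The left-hand molecule is propene. Its double bond runs between C1, which carries the methyl group and one hydrogen, and C3, a methylene end. The partner is propylamine, a saturated carbon chain with the amino group at one end. C9 is the carbon that holds the amino group, and H9 is one of its two hydrogens. C5 is the middle carbon of the chain, bonded to C9 and to the methyl group, and H5 is one of its two hydrogens.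

Two hydrogens pass from the amine to the alkene in the same step. The bond H9-C9 breaks and C1-H9 forms. The bond H5-C5 breaks and C3-H5 forms. Between the carbons, C9-C5 rises to a double bond and C1-C3 drops to a single bond. The nitrogen and both methyl groups keep their bonds as drawn. At the saddle point the reacting atoms form a ring of six atoms, running C1, H9, C9, C5, H5, C3 and back to C1.

The alkene ends as propane. The amine ends as an enamine, with a hydrogen on each of C5 and C9, and the methyl and amino groups drawn on the same side of the new double bond.

The geometries come from B3LYP-D3(BJ)/def2-SVP; the barriers, electronic energies in the gas phase, count from the separated molecules. This step's barrier is 50.2 kcal/mol at M06-2X/def2-TZVP and 51.0 kcal/mol at ωB97M-V/def2-TZVP: it moves by +0.8 kcal/mol. Of its class 71 steps are computed alike: for them that move has a median of +0.4 kcal/mol, and eight of ten lie between -0.2 kcal/mol and +1.1 kcal/mol: this step lies inside that span. The class's median move, +0.4 kcal/mol, is small: what counts on a next step of this class computed alike is the allowance: the barrier at M06-2X/def2-TZVP with the median added came within 0.7 kcal/mol of the barrier at ωB97M-V/def2-TZVP in eight of ten or more of these steps. This step's own sum, 50.6 kcal/mol, misses its barrier at ωB97M-V/def2-TZVP by 0.4 kcal/mol: within the allowance; without the median added the miss is 0.8 kcal/mol; this step is one of the 71 steps counted.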